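`C#[C:1][C:3](=[O:8])/[CH:4]=[C:9](\C)N`

Two bonds carry the step: C9-C1 forms and C3-C1 breaks. In the reactant `C#[C:1][C:3](=[O:8])/[CH:4]=[C:9](\C)N` the ethynyl carbon C1 is bonded to the carbonyl carbon C3, which bears O8 and is joined through C4 to C9, the carbon that holds the methyl and the amino group. In the product `C#[C:1][C:9](C)(N)[CH:4]=[C:3]=[O:8]` the ethynyl group stands on C9, which now has four single bonds. The bond C9-C4 drops to a single bond, and C3-C4 rises to a double bond. C3 keeps its double bond to O8 and is left with two neighbours, C4 and O8. The whole change reads `C#[C:1][C:3](=[O:8])/[CH:4]=[C:9](\C)N>>C#[C:1][C:9](C)(N)[CH:4]=[C:3]=[O:8]`. The migrating carbon C1 passes from one end of the chain C3, C4, C9 to the other, and at the saddle point the reacting atoms C1, C3, C4 and C9 form a ring of four atoms. The saddle point and the minima on both sides of it were optimised at B3LYP-D3(BJ)/def2-SVP in the gas phase; each further level is a single point on those geometries. How high is the barrier of such a shift? How does the product compare in energy with the reactant? And what becomes of both numbers when the level changes? A convention comes before the energies: unless something else is named, an energy here is an electronic energy at B3LYP-D3(BJ)/def2-SVP in the gas phase, and a barrier is counted from the minimum at the reactant end of the path. For the climb to the saddle point the calculation gives a 55.8 kcal/mol barrier in electronic energy above the minimum at the reactant end of the path at B3LYP-D3(BJ)/def2-SVP in the gas phase. Between reactant and product it gives a reaction energy of 16.0 kcal/mol in electronic energy between the minima at the two ends of the path at B3LYP-D3(BJ)/def2-SVP in the gas phase. The next level in turn yields a 57.8 kcal/mol barrier in electronic energy above the minimum at the reactant end of the path at M06-2X/def2-TZVP//B3LYP-D3(BJ)/def2-SVP in the gas phase. As for the shift, set against B3LYP-D3(BJ)/def2-SVP, M06-2X/def2-TZVP//B3LYP-D3(BJ)/def2-SVP raises the barrier, counted from the minimum at the reactant end of the path, by 2.0 kcal/mol, both in electronic energy in the gas phase. For the two ends of the path the calculation then finds a reaction energy of 10.8 kcal/mol in electronic energy between the minima at the two ends of the path at M06-2X/def2-TZVP//B3LYP-D3(BJ)/def2-SVP in the gas phase. The remaining level yields a 56.3 kcal/mol barrier in electronic energy above the minimum at the reactant end of the path at ωB97M-V/def2-TZVP//B3LYP-D3(BJ)/def2-SVP in the gas phase. Here, set against B3LYP-D3(BJ)/def2-SVP, ωB97M-V/def2-TZVP//B3LYP-D3(BJ)/def2-SVP moves the barrier, counted from the minimum at the reactant end of the path, by 0.5 kcal/mol, which counts as about the same, both in electronic energy in the gas phase. For reactant and product the calculation gives a reaction energy of 10.2 kcal/mol in electronic energy between the minima at the two ends of the path at ωB97M-V/def2-TZVP//B3LYP-D3(BJ)/def2-SVP in the gas phase.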